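The vinyl member: `C=C/[CH:4]=[N+:7](/C)[CH2-:2].C[Se][CH:8]=[CH2:6]>>C=C[C@H:4]1[N:7](C)[CH2:2][CH2:6][C@H:8]1[Se]C`

The acetyl member: `C/[N+:7]([CH2-:2])=[CH:4]/[C:5](C)=O.C[Se][CH:8]=[CH2:6]>>C[Se][C@H:8]1[C@@H:4]([C:5](C)=O)[N:7](C)[CH2:2][CH2:6]1`

As drawn, from left to right, either reaction is a 1,3-dipolar cycloaddition of an azomethine ylide to an alkene.

Same in both members: the alkene partner, the ylide core and the bonds made. The alkene carries a methylseleno group on C8, and C6 is its bare methylene end. The ylide has N7 in the middle, formally positive and bearing a methyl group, with a double bond to C4 on one side and a formally negative methylene carbon, C2, on the other. Two bonds form, C4-C8 and C2-C6. No bond breaks as drawn. C8-C6 drops to a single bond, the carbon-nitrogen double bond at C4 becomes a single bond as well, and the formal charges on N7 and C2 are gone in the product. The one change is the group on C4, an atom that gains a bond: the vinyl member has a vinyl group there, the acetyl member an acetyl group, attached through its carbonyl carbon C5. Each product is a pyrrolidine, a saturated ring of five atoms running N7, C2, C6, C8, C4, with the methyl group still on N7, the methylseleno group on C8 and the varied group on C4, the vinyl group keeping its double bond and the acetyl group its carbonyl.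

The energies at both levels rest on the geometries optimised at B3LYP-D3(BJ)/def2-SVP; both members' barriers are counted from the separated molecules; all barriers here are electronic energies in the gas phase; which barrier is the lower is said only for gaps over 1.0 kcal/mol. The members are compared by their exo transition states, and the endo ones are left out.

The vinyl member's barrier stands at 2.9 kcal/mol and the acetyl member's at 4.9 kcal/mol at M06-2X/def2-TZVP, a gap of 2.0 kcal/mol with the vinyl member as the lower.

At ωB97M-V/def2-TZVP the barrier is 3.0 kcal/mol for the vinyl member and 5.4 kcal/mol for the acetyl member; the vinyl member's is the lower by 2.4 kcal/mol.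

Between M06-2X/def2-TZVP and ωB97M-V/def2-TZVP the two barriers move by +0.1 kcal/mol (the vinyl member) and +0.5 kcal/mol (the acetyl member); with its sign, as the acetyl member's barrier less the vinyl member's, the gap reads +2.0 kcal/mol and then +2.4 kcal/mol: a move of 0.4 kcal/mol.

Over 93 counted pairs, made of 110 reactions of this class, a barrier's move has a median size of 0.2 kcal/mol, a gap's move one of 0.2 kcal/mol, and eight of ten gaps move by no more than 0.4 kcal/mol; counted over the 60 pairs whose gap is called at M06-2X/def2-TZVP: the same order at ωB97M-V/def2-TZVP in 56, the other order in none, too close to call in 4; this pair is among those counted.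

As for a further pair of this class, take the gap at M06-2X/def2-TZVP as the estimate of the gap at ωB97M-V/def2-TZVP, usually to within 0.4 kcal/mol; the barriers themselves move no further in this class: 0.2 kcal/mol in the median against 0.2 kcal/mol; what is counted is how the change of level carries through a pair, not the error of either level.

Worked on this pair: a move of 0.4 kcal/mol, within the 0.4 kcal/mol that eight of ten keep; the pair's order holds: the vinyl member has the lower barrier at M06-2X/def2-TZVP and at ωB97M-V/def2-TZVP.

How often such an estimate holds was counted on some computed cases of the class; for further cases it may hold less often.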